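What sits on the reacting atoms? In `COC(=O)[N-:6]/[N+:4](C)=[N:2]/C.N#CC[C:3]#[CH:7]>>COC(=O)[N:6]1[N:4](C)[N:2](C)[C:3](CC#N)=[CH:7]1`, N6 carries the ester group, N4 and N2 each carry a methyl group, C3 carries the cyanomethyl group and C7 carries a hydrogen. Two bonds must form, N2-C3 and N6-C7. As drawn, N2-N4 drops to a single bond, and C3-C7 goes from triple to double. The product has a five-membered ring.

As drawn, from left to right, this step is a 1,3-dipolar cycloaddition of an azimine to an alkyne.

What can be asked of the structures before any calculation? The forecaster reasoned that the ester group would stabilise the dipole and make it less reactive. It expected that group to raise the barrier somewhat. It also expected distortion of the alkyne and the dipole toward the ring to cost energy. The forecaster thought the reaction should be strongly downhill. It argued that an alkyne pi bond and the dipole's charge separation would be traded for two new sigma bonds. It expected the ester-stabilised dipole to trim that release slightly.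

A barrier means nothing until its terms are fixed. The setting, unless another is named: electronic energy, ωB97M-V/def2-TZVP//B3LYP-D3(BJ)/def2-SVP, the gas phase, with a barrier measured from the separated molecules. How high is the climb on those terms? The calculation finds an 11.0 kcal/mol barrier in electronic energy above the separated molecules at ωB97M-V/def2-TZVP//B3LYP-D3(BJ)/def2-SVP in the gas phase. On that climb, the blind forecast of 18.0 kcal/mol for the barrier in electronic energy above the separated molecules at ωB97M-V/def2-TZVP//B3LYP-D3(BJ)/def2-SVP in the gas phase turned out 7.0 kcal/mol too high.

Is bare electronic energy the right thing to quote? Zero-point energy is the vibrational energy that a molecule keeps even at absolute zero. Including it brings a 12.3 kcal/mol barrier in electronic energy with zero-point energy above the separated molecules at ωB97M-V/def2-TZVP//B3LYP-D3(BJ)/def2-SVP in the gas phase. For enthalpy the count stands at an 11.7 kcal/mol barrier in enthalpy above the separated molecules at ωB97M-V/def2-TZVP//B3LYP-D3(BJ)/def2-SVP in the gas phase.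

And free energy? The harmonic treatment yields a 25.3 kcal/mol barrier in free energy (harmonic, 1 atm) above the separated molecules at ωB97M-V/def2-TZVP//B3LYP-D3(BJ)/def2-SVP in the gas phase. With the standard state at one molar, the entry is a 23.4 kcal/mol barrier in free energy (harmonic, 1 M) above the separated molecules at ωB97M-V/def2-TZVP//B3LYP-D3(BJ)/def2-SVP in the gas phase. How much hangs on the low modes? Treating them after Grimme yields a 25.9 kcal/mol barrier in free energy (low modes after Grimme, 1 atm) above the separated molecules at ωB97M-V/def2-TZVP//B3LYP-D3(BJ)/def2-SVP in the gas phase. The same treatment at one molar yields a 24.0 kcal/mol barrier in free energy (low modes after Grimme, 1 M) above the separated molecules at ωB97M-V/def2-TZVP//B3LYP-D3(BJ)/def2-SVP in the gas phase.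

Where should the count begin? The two partners also form a complex, and that zero brings a 19.5 kcal/mol barrier in electronic energy above the complex of the two partners at ωB97M-V/def2-TZVP//B3LYP-D3(BJ)/def2-SVP in the gas phase. For free energy, the same zero brings a 22.6 kcal/mol barrier in free energy (harmonic, 1 atm) above the complex of the two partners at ωB97M-V/def2-TZVP//B3LYP-D3(BJ)/def2-SVP in the gas phase.

Where does the step lead?

The path ends with a -50.6 kcal/mol reaction energy in electronic energy between the minima at the two ends of the path at ωB97M-V/def2-TZVP//B3LYP-D3(BJ)/def2-SVP in the gas phase. The same two minima also show a -50.1 kcal/mol reaction energy in electronic energy between the minima at the two ends of the path at B3LYP-D3(BJ)/def2-SVP in the gas phase. The relaxed molecules show a -66.4 kcal/mol reaction energy in electronic energy between the separate, relaxed molecules of the two sides at ωB97M-V/def2-TZVP//B3LYP-D3(BJ)/def2-SVP in the gas phase. The blind forecast of -48.0 kcal/mol for the reaction energy in electronic energy between the separate, relaxed molecules of the two sides at ωB97M-V/def2-TZVP//B3LYP-D3(BJ)/def2-SVP in the gas phase turned out 18.4 kcal/mol too high.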